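Note to self: one saddle point, several numbers that all get called the barrier, so keep them apart. Start with the drawing: `CC/[CH:9]=[N+:5](/C)[CH2-:3].CO[C:2](C)=[CH2:4]>>CC[C@@H:9]1[N:5](C)[CH2:3][C@:2](C)(OC)[CH2:4]1`. In one molecule, C9 carries an ethyl group and one hydrogen, N5 carries a methyl group and the positive charge, and C3 is a methylene end with the negative charge. In the other molecule, C2 carries a methoxy group and a methyl group, and C4 is a bare methylene end. Two bonds form, C9-C4 and C3-C2, and they close a ring of five atoms: C9, N5, C3, C2 and C4. C9-N5 drops to a single bond, and C4-C2 drops to a single bond. The step drawn here, read from left to right, is a 1,3-dipolar cycloaddition of an azomethine ylide to an alkene. The transition state in these notes is the endo one, with the methyl group on the alkene as the reference group.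

What is open? How high is the saddle point above the two separated molecules? How far does that number move with the kind of energy, and how far with the level? And where does the step end up?

For everything below, what follows is electronic energy at ωB97M-V/def2-TZVP on geometries from B3LYP-D3(BJ)/def2-SVP in the gas phase, with each barrier counted from the separated molecules, wherever nothing else is named. The calculation finds a barrier of 9.4 kcal/mol in electronic energy above the separated molecules at ωB97M-V/def2-TZVP//B3LYP-D3(BJ)/def2-SVP in the gas phase.

Now go through the kinds of energy, one at a time. Zero-point energy comes next, and the saddle point stands at a barrier of 11.3 kcal/mol in electronic energy with zero-point energy above the separated molecules at ωB97M-V/def2-TZVP//B3LYP-D3(BJ)/def2-SVP in the gas phase. Enthalpy is the following kind, with a barrier of 10.5 kcal/mol in enthalpy above the separated molecules at ωB97M-V/def2-TZVP//B3LYP-D3(BJ)/def2-SVP in the gas phase.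

The free energy of activation is the free-energy difference between the saddle point, with its one mode along the path left out, and the separated reactants in their standard state. The harmonic treatment gives a barrier of 25.1 kcal/mol in free energy (harmonic, 1 atm) above the separated molecules at ωB97M-V/def2-TZVP//B3LYP-D3(BJ)/def2-SVP in the gas phase. Treating the low modes after Grimme gives a barrier of 25.2 kcal/mol in free energy (low modes after Grimme, 1 atm) above the separated molecules at ωB97M-V/def2-TZVP//B3LYP-D3(BJ)/def2-SVP in the gas phase. The standard state is the last switch to flip, and the harmonic treatment then has a barrier of 23.2 kcal/mol in free energy (harmonic, 1 M) above the separated molecules at ωB97M-V/def2-TZVP//B3LYP-D3(BJ)/def2-SVP in the gas phase. The Grimme treatment has a barrier of 23.3 kcal/mol in free energy (low modes after Grimme, 1 M) above the separated molecules at ωB97M-V/def2-TZVP//B3LYP-D3(BJ)/def2-SVP in the gas phase.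

Next, leave the geometries as they are and change only the method behind the energy. Keeping the structures of the saddle point and of the minima on both sides as B3LYP-D3(BJ)/def2-SVP gave them, the barrier in electronic energy above the separated molecules in the gas phase is 5.2 kcal/mol at B3LYP-D3(BJ)/def2-SVP, 3.5 kcal/mol at B3LYP-D3(BJ)/6-31G(d), 8.4 kcal/mol at PBE0-D3(BJ)/def2-TZVP and 9.4 kcal/mol at ωB97M-V/def2-TZVP. How does each of these sit beside the level that made the geometries? Set against B3LYP-D3(BJ)/def2-SVP, B3LYP-D3(BJ)/6-31G(d)//B3LYP-D3(BJ)/def2-SVP lowers the barrier, counted from the separated molecules, by 1.7 kcal/mol; both barriers are in electronic energy in the gas phase. Set against B3LYP-D3(BJ)/def2-SVP, PBE0-D3(BJ)/def2-TZVP//B3LYP-D3(BJ)/def2-SVP raises the barrier, counted from the separated molecules, by 3.2 kcal/mol; both barriers are in electronic energy in the gas phase.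

Last come the continuum models, taken one at a time, with the same question for each: how far does the saddle point move relative to the separated molecules? First, going from the gas phase to a conductor-like polarizable continuum model of acetonitrile at B3LYP-D3(BJ)/def2-SVP, in electronic energy, raises the barrier, counted from the separated molecules, by 1.5 kcal/mol. Next, going from the gas phase to the SMD (solvation model based on density) continuum model of acetonitrile at B3LYP-D3(BJ)/def2-SVP, in electronic energy, raises the barrier, counted from the separated molecules, by 1.8 kcal/mol. Then, going from the gas phase to a conductor-like polarizable continuum model of toluene at B3LYP-D3(BJ)/def2-SVP, in electronic energy, moves the barrier, counted from the separated molecules, by 0.9 kcal/mol: the two values count as about the same. Finally, going from the gas phase to the SMD (solvation model based on density) continuum model of toluene at B3LYP-D3(BJ)/def2-SVP, in electronic energy, raises the barrier, counted from the separated molecules, by 1.4 kcal/mol.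

That leaves the far end of the path, the closed ring. The step has a reaction energy that comes to -55.9 kcal/mol in electronic energy between the minima at the two ends of the path at B3LYP-D3(BJ)/def2-SVP in the gas phase. The same path has a reaction energy that comes to -63.0 kcal/mol in electronic energy between the minima at the two ends of the path at ωB97M-V/def2-TZVP//B3LYP-D3(BJ)/def2-SVP in the gas phase.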